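Let us begin with what the board shows. We have two chains, `N[NH:9][CH2:5][NH:2][CH3:8]` and `C[NH:9][CH2:5][NH:2][CH3:8]`. In both, C5 is a methylene carbon between N2 and N9, and N2 carries the methyl carbon C8. The two differ in one group, the one on N9: an amino group in the amino member, a methyl group in the methyl member. That group sits directly on an atom that changes its bonds. C8-N9 forms. C8-N2 and C5-N9 break. C5-N2 rises to a double bond. Both chains give `C=N`, along with `CNN` from the amino member and `CNC` from the methyl member. At the transition state the reacting atoms form a ring of four atoms.

What does the group on N9 do to the barrier? The forecaster pictured N9 as receiving C8 and leaving C5 in one motion. It reasoned that the electron pair of C5-N9 would collect on N9 and give that atom negative character. A substituent able to stabilise that charge should lower the barrier. The forecaster argued that an adjacent amino nitrogen would tolerate the charge by induction. It also expected the neighbouring lone pair to make N9 a stronger nucleophile toward C8. The forecaster thought that the methyl group would offer neither benefit. The forecaster expected the amino member to have the lower barrier, and it also guessed by how much.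

Barriers are counted from the minimum at the reactant end of the path; unless something else is named they are given in electronic energy, in the gas phase, at ωB97M-V/def2-TZVP//B3LYP-D3(BJ)/def2-SVP. The blind forecast that the amino member would have the lower barrier holds: the barrier in electronic energy above the minimum at the reactant end of the path at ωB97M-V/def2-TZVP//B3LYP-D3(BJ)/def2-SVP in the gas phase for the methyl member, 90.0 kcal/mol, is higher than that for the amino member, 86.6 kcal/mol. On the size of the gap, the blind forecast of 3.0 kcal/mol for the gap by which the amino member would lie below the other, both barriers taken in electronic energy above the minimum at the reactant end of the path at ωB97M-V/def2-TZVP//B3LYP-D3(BJ)/def2-SVP in the gas phase, came out 0.4 kcal/mol too small, which counts as a hit. Setting the amino group in place of the methyl group on N9, we find that the barrier in electronic energy above the minimum at the reactant end of the path at ωB97M-V/def2-TZVP//B3LYP-D3(BJ)/def2-SVP in the gas phase of the amino member lies 3.4 kcal/mol below that of the methyl member.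

Now we look at each saddle point, starting from the bonds on N9. By bond order is meant the Wiberg bond order in the IAO basis, at B3LYP-D3(BJ)/def2-SVP. What do the two bonds to C8 look like? In the calculation, C8-N2 at the transition state of the amino member, 2.26 Å, is longer than C8-N9, 2.02 Å. We set the other member beside it, where C8-N2 at the transition state of the methyl member, 2.29 Å, is longer than C8-N9, 2.01 Å. Then we bring in C5-N9, and for the amino member C5-N9 at the transition state of the amino member, 1.52 Å, is shorter than C8-N2, 2.26 Å. For the methyl member, C8-N2 at the transition state of the methyl member, 2.29 Å, is longer than C5-N9, 1.50 Å.

How far has each bond come? C8-N9 is further along than C5-N9 at the transition state of the amino member, and C8-N2 is further along than C5-N9 at the transition state of the amino member. C8-N9 is further along than C5-N9 at the transition state of the methyl member, and C8-N2 is further along than C5-N9 at the transition state of the methyl member. As to the position on the path, the transition state is early in both members. Side by side, the two members are about the same in the C8-N9 distance, the C8-N2 distance, the C5-N9 distance, the mean share of their change in bond order that the three forming and breaking bonds have made and the synchronicity, all at the transition state.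

Where does each step end? We write down that the reaction energy in electronic energy between the minima at the two ends of the path at ωB97M-V/def2-TZVP//B3LYP-D3(BJ)/def2-SVP in the gas phase for the methyl member, 15.7 kcal/mol, is higher than that for the amino member, 9.4 kcal/mol.

One more pair of barriers goes on the board. The amino member shows an 83.0 kcal/mol barrier in electronic energy above the minimum at the reactant end of the path at B3LYP-D3(BJ)/def2-SVP in the gas phase for the amino member. The methyl member shows an 88.1 kcal/mol barrier in electronic energy above the minimum at the reactant end of the path at B3LYP-D3(BJ)/def2-SVP in the gas phase for the methyl member.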